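Made and broken in `O=C[CH2:8][CH2:9][CH2:4][OH:6]>>O=C[CH:8]=[CH2:9].[H][H].[O:6]=[CH2:4]`: H6-H8 forms, and C8-H8, C4-C9 and O6-H6 break. The steps classed with this one are steps that start from one molecule, taken from two public data sets and computed anew; they share one pattern of bonds with it: a hydrogen-hydrogen bond forms, a carbon-carbon bond breaks, a carbon-hydrogen bond breaks, a hydrogen-oxygen bond breaks, a carbon-carbon single bond becomes a double bond and a carbon-oxygen single bond becomes a double bond. Membership goes by the changing bonds and by which of them share an atom, not by what else the molecule bears; the largest member has 8 non-hydrogen atoms. The reactant `O=C[CH2:8][CH2:9][CH2:4][OH:6]` is one open chain of four carbons, with an aldehyde group at one end and a hydroxyl group at the other. Reading along the chain from the aldehyde carbon: C8, C9, C4, then O6 with H6 on it. C8 carries the aldehyde group, H8 and one other hydrogen. C9 and C4 are methylene carbons with two hydrogens each. H8 and H6 start on opposite sides of C4-C9: H8 on the C8 side, H6 on the C4 side. At the saddle point the reacting atoms form a ring of six: H8, C8, C9, C4, O6 and H6. The product side holds three molecules. C9-C8 rises to a double bond, which gives propenal, `[CH2:9]=[CH:8]C=O`, with C9 now a methylene end and C8 bearing the aldehyde group and one hydrogen. O6-C4 rises to a double bond, which gives formaldehyde, `[CH2:4]=[O:6]`, with O6 bearing no hydrogen. H6 and H8 leave bonded to each other as the hydrogen molecule `[H][H]`. Barriers from the minimum at the reactant end of the path, in electronic energy, in the gas phase, on geometries optimised at B3LYP-D3(BJ)/def2-SVP. This step's barrier is 84.2 kcal/mol at B3LYP/def2-SVP and 82.3 kcal/mol at B3LYP-D3(BJ)/def2-SVP: it moves by -1.9 kcal/mol. That move has a median of -1.5 kcal/mol in its class (42 steps computed alike) and runs from -1.9 kcal/mol to -1.1 kcal/mol in eight of ten: this step lies at the lower edge of that span. For a next step of this class computed alike, add the class's median to its barrier at B3LYP/def2-SVP and allow 0.4 kcal/mol either way for the barrier at B3LYP-D3(BJ)/def2-SVP: the sum lay that near in eight of ten or more of the steps counted. Taken as it is, this step's barrier at B3LYP/def2-SVP misses the one at B3LYP-D3(BJ)/def2-SVP by 1.9 kcal/mol; once the median is added the distance is 0.4 kcal/mol (the sum: 82.7 kcal/mol): within the allowance. The 42 steps counted include this step. This step's barrier is better taken from ωB97M-V/def2-TZVP, which on the same geometries gives 92.1 kcal/mol.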